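`[C@]12(C([C@@:3]2([CH3:8])[C:6]([N:1]([CH2:5]C)[CH2:4][CH3:7])=[O:2])(c2ccccc2)c2ccccc2)C(N(c2ccccc2)N=C1C)=O`

The whole skeleton stays the same on both sides of the step: the five-membered ring with its two adjacent nitrogens, its ring carbonyl, its methyl group and its phenyl group on nitrogen; the three-membered ring sharing the spiro carbon with it; the two phenyl groups on the next ring carbon; and methyl C8 on C3. The molecule is this: `[C@]12(C([C@@:3]2([CH3:8])[C:6]([N:1]([CH2:5]C)[CH2:4][CH3:7])=[O:2])(c2ccccc2)c2ccccc2)C(N(c2ccccc2)N=C1C)=O`. Start and end are drawn alike, and no bond forms or breaks. The moving part is C6-N1, where carbonyl carbon C6, bonded to O2 and C3, meets N1, which bears the ethyl groups C4-C7 and C5 with its methyl end. The motion is a turn about the carbon-nitrogen bond of a tertiary amide. Two ethyl groups on one nitrogen give the turn an exchange of sides to follow. The source of both energies and geometries is a neural network potential, OrbMol v2.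

The forecaster began from the axis, which joins a carbonyl carbon to a nitrogen bearing two ethyl groups, and took the barrier to come mainly from losing the donation of the nitrogen lone pair into the carbonyl. It started from the figure for a plain unhindered amide in the gas phase, where nothing polar around the molecule helps the more polar starting form. It then reasoned that the fully substituted cyclopropane carbon C3, with methyl C8 and a diphenyl-bearing neighbour, pressed on the ethyl group away from O2, leaving the start strained and probably somewhat twisted, which raised the minimum more than the saddle point. It added that the cyclopropane ring donated a little into the carbonyl in competition with the nitrogen, and it therefore placed the barrier below that of the plain amide. It treated the two ethyl groups as identical in constitution but mistakenly took their exchange to give two diastereomeric forms, though the exchange gives back the same compound, at most in another conformation; it judged the two forms to differ only a little, as the ethyl groups lay far from the spiro ring, and put the end just above the start. At the transition state it pictured the loss of double-bond character stretching C6-N1, with a pyramidal nitrogen.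

The scale is gas-phase electronic energy, from the starting minimum, if nothing else is said. The turn costs a climb of 20.8 kcal/mol in electronic energy to the saddle point, and the same step carries a barrier of 20.9 kcal/mol in free energy at 298 K, low modes after Grimme. One starting conformer lies behind the barrier. On the barrier in electronic energy the forecaster named 13.0 kcal/mol, which is 7.8 kcal/mol too low. The step ends 4.6 kcal/mol above its start in electronic energy, and the end state carries a barrier of 16.2 kcal/mol in electronic energy for the way back. In free energy at 298 K, end minus start is 5.2 kcal/mol. The guess for end minus start in electronic energy, 0.3 kcal/mol, proved 4.3 kcal/mol too low.

The geometry comes next. Before the turn C6-N1 is 1.36 Å, at the transition state 1.44 Å, after the turn 1.37 Å. The guess of 1.45 Å for the axis at the transition state was 0.01 Å too long. C6-O2 runs from 1.22 Å through 1.20 Å in the transition state to 1.22 Å. At the saddle point the sum of the three bond angles at N1 comes to about 340°; it is 360° before the turn and 356° after the turn. Just one of the two paths over the top was computed.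

The ethyl groups trace the turn. C4 and C5 trade places: C4 is on the side of O2 before the turn, C5 after the turn. The torsion O2-C6-N1-C5 is about -175° before the turn, 63° at the transition state and about 5° after the turn, and the torsion angle O2-C6-N1-C4 reads -68° at the saddle, against about 5° before the turn and about 160° after the turn. At the transition state C4 and C5 straddle the carbonyl plane and lean toward O2.

Two further motions travel with it. The group joined through N1-C4 turns as well: the torsion angle C5-N1-C4-C7 moves from about -100° before the turn to -51° in the transition state and to about -50° after the turn. A turn about C6-C3 comes with the motion: before the turn the dihedral angle N1-C6-C3-C8 is about -80°, at the transition state -33°, after the turn about 80°. The potential aims to copy ωB97M-V with def2-TZVPD.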